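Start with the ring of five reacting atoms at the transition state, and read it off the reaction as drawn: `[CH2:2]=[N+:5]=[N-:9].C/[CH:8]=[CH:1]/[N+](=O)[O-]>>C[C@@H:8]1[N:9]=[N:5][CH2:2][C@H:1]1[N+](=O)[O-]`. Which atoms are they? The diazo partner, diazomethane, gives C2, N5 and N9, three atoms in a row, and the other partner gives C8 and C1, the two carbons of its double bond. Look at the diazo partner now. C2 is a methylene carbon doubly bonded to N5, and N5 is doubly bonded to the terminal nitrogen N9, with a formal plus on N5 and a formal minus on N9. What about the other partner? C8 carries a methyl group and one hydrogen, C1 carries a nitro group and one hydrogen, and those two groups stand trans across the double bond as drawn.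

What has to happen to reach the product? You can read that from the ends. In the product C2 is bonded to C1, and N9 is bonded to C8, so the methylene end goes to the nitro-bearing carbon and the terminal nitrogen goes to the methyl-bearing carbon. The new bonds are C2-C1 and N9-C8, and both form in the same step. Which bonds pay for them? C2-N5 drops to a single bond, and C1-C8 drops to a single bond. And N5-N9? It is drawn double on both sides of the arrow, and in the product both of its nitrogens are drawn neutral. What do you get in the end? You get a five-membered ring of C8, N9, N5, C2 and C1, with two stereocentres as drawn, C8 and C1. Two separate molecules have become one, and no atom is lost on the way across the arrow.

No structure was relaxed in a solvent: each number there rests on single points at the gas-phase geometries and is set against the gas phase; energies are electronic, at B3LYP-D3(BJ)/def2-SVP, the barrier counted from the complex of the two partners; 0.5 kcal/mol or less counts as about the same. The calculation gives this step a barrier of 16.0 kcal/mol in the gas phase. In the drawn product the nitro group stands on C1, right next to C2. In the conductor-like model acetonitrile lowers the barrier by 1.4 kcal/mol and toluene lowers it by 0.8 kcal/mol. In SMD acetonitrile lowers the barrier by 1.6 kcal/mol and toluene lowers it by 0.7 kcal/mol. For each solvent the two continuum models, the conductor-like one and SMD, give barriers within 0.5 kcal/mol of each other. Charges are IAO charges. The labelled atoms are the methylene carbon C2 and the nitrogens N5 and N9 of the diazo unit, along with the double-bond carbons C1 and C8; at them C2-C1 and N9-C8 form, and C2-N5 and C1-C8 drop to single bonds. At the transition state the labelled atoms bear 0.26 e less charge, signs aside, than at the reactant end of the path. In every 100 steps computed alike whose labelled atoms bear over 0.10 e less charge, signs aside, at the transition state, acetonitrile in the conductor-like model lowers the barrier in 31, raises it in 31 and leaves it about the same in 38: this step belongs to the 31 with the lower barrier; in SMD acetonitrile lowers this step's barrier.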